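`CC[N:4]=[N+:5]=[N-:3].Clc1cccc([C:6]#[CH:1])c1`

Start with what hangs on the reacting atoms: N4 carries an ethyl group, C6 carries a phenyl ring with a chlorine meta to the alkyne, and C1 carries a hydrogen. The step as drawn: `CC[N:4]=[N+:5]=[N-:3].Clc1cccc([C:6]#[CH:1])c1>>CC[n:4]1[n:5][n:3][c:6](-c2cccc(Cl)c2)[cH:1]1`. The step drawn here, read from left to right, is a 1,3-dipolar cycloaddition of an azide to an alkyne. On the left stand two molecules. One is ethyl azide, a chain of three nitrogens in the order N4, N5, N3, with a formal positive charge on N5 and a formal negative charge on N3. The other is a terminal alkyne, with a triple bond between C6 and C1. On the right stands one molecule, a triazole: a five-membered ring of three nitrogens and two carbons, drawn with no formal charges. Two new bonds appear on the product side, N4-C1 and N3-C6. N4-C1 joins the ethyl-bearing nitrogen to the hydrogen-bearing carbon; N3-C6 joins the end nitrogen of the azide to the aryl-bearing carbon. No bond is gone outright. The triple bond C1-C6 is drawn as a ring bond in the product, and N4-N5 and N5-N3 are ring bonds there too. A reaction energy is the difference between the separate, relaxed molecules of the two sides; both levels are run on one set of geometries, from B3LYP-D3(BJ)/def2-SVP; all energies are electronic energies in the gas phase. For this step the calculation gives a reaction energy of -73.3 kcal/mol at M06-2X/def2-TZVP and of -76.6 kcal/mol at ωB97M-V/def2-TZVP; that is a shift of -3.3 kcal/mol. Over 427 counted steps of this class, the median shift is -3.5 kcal/mol, with eight of ten between -4.5 kcal/mol and -3.1 kcal/mol; among those counted, this step lies inside that span. For a further step of this class, its reaction energy at M06-2X/def2-TZVP less 3.5 kcal/mol stands for the one at ωB97M-V/def2-TZVP, usually to within 1.0 kcal/mol (how far the span above reaches from its median); such a margin covers the move from one level to the other and says nothing of the error left at the second. On this step: -73.3 kcal/mol less 3.5 kcal/mol gives -76.8 kcal/mol, against -76.6 kcal/mol at ωB97M-V/def2-TZVP, a gap of 0.2 kcal/mol, inside the margin.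

How often such an estimate holds was counted on some computed cases of the class; for further cases it may hold less often.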